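In `CS[C:6](=[S:3])[O:8][C:1](C)(C)[CH2:7]COC(C)=O>>CS[C:6]([SH:3])=[O:8].CC(=O)OC[CH:7]=[C:1](C)C`, the drawing places two methyl groups on C1 and, on C7, a methylene carbon that bears an acetate ester. The step drawn here, read from left to right, is a Chugaev elimination. The reactant `CS[C:6](=[S:3])[O:8][C:1](C)(C)[CH2:7]COC(C)=O` is a xanthate ester: C6 carries a methylsulfanyl group, a double bond to S3 and a single bond to O8, and O8 links C6 to C1. Besides its methyl groups and O8, C1 is bonded to C7, which also holds H7 and a second hydrogen. The product side consists of two separate molecules. One, `CS[C:6](=[O:8])[SH:3]`, is a dithiocarbonate, with S3 bearing the former H7 and O8 doubly bonded to C6. The other, `CC(=O)OC[CH:7]=[C:1](C)C`, is an alkene that carries the acetate ester on its methylene carbon. H7 passes from C7 to S3: H7-C7 breaks and H7-S3 forms. C1-O8 breaks, and this cut divides the reactant into the two product molecules. C7-C1 rises to a double bond. O8-C6 rises to a double bond, and C6-S3 drops to a single bond. At the transition state, H7, S3, C6, O8, C1 and C7 form a ring of six atoms. All energies are electronic energies in the gas phase; the two levels differ in how the energy is computed, not in the structures: the geometries are those of B3LYP-D3(BJ)/def2-SVP; by reaction energy is meant the difference between the separate, relaxed molecules of the two sides. This step's reaction energy reads 3.8 kcal/mol at B3LYP/def2-SVP and 15.9 kcal/mol at B3LYP-D3(BJ)/def2-SVP; that is a shift of +12.1 kcal/mol. Within the class, over 148 counted steps, the shift has its median at +7.6 kcal/mol; +5.4 kcal/mol to +10.0 kcal/mol holds eight of ten; this step is among those counted and lies over that span. For a further step of this class, its reaction energy at B3LYP/def2-SVP plus 7.6 kcal/mol stands for the one at B3LYP-D3(BJ)/def2-SVP, give or take 2.4 kcal/mol (how far that span reaches from its median); the margin is on the shift between the two levels alone, not on how accurate either level is. Worked on this step, 3.8 kcal/mol plus 7.6 kcal/mol makes 11.4 kcal/mol; the calculation at B3LYP-D3(BJ)/def2-SVP has 15.9 kcal/mol, 4.5 kcal/mol away, outside the margin.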